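`[N-:4]=[N+:6]=[O:5].COC[C:2]1=[CH:9]CCC1`

Notes for future me on this step, going from the drawing. The alkene partner is a carbon ring of five atoms with its double bond between C2 and C9. C2 carries the methoxymethyl group, a methylene joined through oxygen to a methyl, and it has no hydrogen on it. C9 carries one hydrogen. Each of the two alkene carbons also has a ring methylene as neighbour, so they differ in that C2 has the side group where C9 has a hydrogen. The other partner is a chain of three atoms in the order N4, N6, O5: N6 sits in the middle with the formal plus charge, N4 sits at one end with the formal minus charge, and O5 sits at the other end.

The step as drawn is `[N-:4]=[N+:6]=[O:5].COC[C:2]1=[CH:9]CCC1>>COC[C@@:2]12CCC[C@@H:9]1[N:4]=[N:6][O:5]2`.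

The step drawn here, read from left to right, is a 1,3-dipolar cycloaddition of nitrous oxide to an alkene.

Reading the two sides against each other, O5 ends up on C2, the carbon with the side group, and N4 ends up on C9, the carbon with the hydrogen. The new bonds are O5-C2 and N4-C9. C2-C9 drops to a single bond. O5-N6 drops to a single bond as well. The product has two rings of five atoms sharing one bond: the old carbon ring and a new ring with two nitrogens and one oxygen. The methoxymethyl group stays where it was, and so does the hydrogen.

What the drawing leaves open is the energy along the way. What follows is electronic energy at B3LYP-D3(BJ)/def2-SVP in the gas phase, with each barrier counted from the complex of the two partners, wherever nothing else is named. The bond orders are of Wiberg's kind, in the IAO basis.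

The pairs to look at are O5 with C2 and N4 with C9. 26% into the stretch of the path in which the bonds change, the electronic energy at B3LYP-D3(BJ)/def2-SVP in the gas phase stands at 22.7 kcal/mol above the complex of the two partners; O5-C2 is 2.27 Å long (bond order 0.16), N4-C9 is 2.20 Å long (0.23).

Where does the transition state lie? The transition state comes at 42% of the stretch of the path in which the bonds change. And how far along is it by the bond orders? Early or late is judged here by the bond orders: on average the two forming bonds have come 37% of their way at the transition state (early under 40%, late over 60%), which makes it early; the place on the way, in per cent of the stretch, is a second measure.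

How high is it? For the climb the calculation finds a 25.0 kcal/mol barrier above the complex of the two partners, in electronic energy at B3LYP-D3(BJ)/def2-SVP in the gas phase. Beside that stands a 29.4 kcal/mol barrier above the complex of the two partners, in electronic energy at ωB97M-V/def2-TZVP//B3LYP-D3(BJ)/def2-SVP in the gas phase. Along the path the bonds change in one stage.

Back to O5 with C2 and N4 with C9. 95% into the stretch of the path in which the bonds change, the electronic energy at B3LYP-D3(BJ)/def2-SVP in the gas phase stands at 0.9 kcal/mol below the complex of the two partners; O5-C2 is 1.62 Å long (bond order 0.80), N4-C9 is 1.53 Å long (0.94).

At 95% of that stretch the path is not yet at its end: the energy there lies 6.2 kcal/mol above the minimum at the product end of the path. The calculation gives a -7.1 kcal/mol reaction energy between the minima at the two ends of the path, in electronic energy at B3LYP-D3(BJ)/def2-SVP in the gas phase.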